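`C1CC12[CH:3]=[CH:7][CH:8]=[CH:5]2.C[C:9](c1ccco1)=[S:4]>>C[C@:9]1(c2ccco2)[C@@H:3]2C3(CC3)[C@@H:5]([CH:8]=[CH:7]2)[S:4]1`

`C1CC12[CH:3]=[CH:7][CH:8]=[CH:5]2.C[C:9](C1CC1)=[S:4]>>C[C@@:9]1(C2CC2)[C@H:3]2C3(CC3)[C@H:5]([CH:8]=[CH:7]2)[S:4]1`

Read from left to right, both reactions drawn here are of one class: each is a hetero-Diels-Alder reaction of a diene with a thiocarbonyl compound.

Common to the 2-furyl member and the cyclopropyl member is the diene: a five-membered carbon ring with double bonds at C3-C7 and C8-C5. Its fifth ring carbon, bonded to both C3 and C5, is a spiro centre that also belongs to a cyclopropane ring. The partner in each member is a thiocarbonyl compound with a methyl group on C9 and a double bond from C9 to S4. Two bonds form in each reaction, C3-C9 and C5-S4. No bond breaks as drawn: C9-S4 drops to a single bond, C3-C7 and C8-C5 each drop to a single bond, and C7-C8 rises to a double bond.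

The one group that is changed is the second substituent on C9. In the 2-furyl member it is a furan ring, joined through the carbon next to its oxygen; in the cyclopropyl member it is a three-membered carbon ring. This group sits directly on a reacting atom: C9 carries it and receives the new bond to C3, and S4 is the next atom along. Each product is a bridged bicycle. C3, C7, C8, C5, S4 and C9 make up a six-membered ring, and the spiro carbon bridges C3 and C5 with its cyclopropane ring intact. C9 carries the methyl group and the changed group, and S4 links C9 to C5.

Both kinds of energy are computed on one set of geometries, optimised at B3LYP-D3(BJ)/def2-SVP, with the harmonic frequencies from there; all barriers here come from one level, B3LYP-D3(BJ)/def2-SVP, in the gas phase; either member's barrier starts from the separated molecules; at 1.0 kcal/mol or less a gap counts as too close to call; for the free energies every molecule counts as an ideal gas at 1 atm and 298.15 K; the free energy, unlike the electronic energy, counts that two separate molecules give up free motion to reach one saddle point.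

In electronic energy the calculation gives 6.8 kcal/mol for the 2-furyl member and 8.2 kcal/mol for the cyclopropyl member; the gap is 1.4 kcal/mol, and the lower barrier is the 2-furyl member's.

In free energy the barrier is 21.2 kcal/mol for the 2-furyl member and 23.3 kcal/mol for the cyclopropyl member, a gap of 2.1 kcal/mol with the 2-furyl member as the lower.

Going from electronic energy to free energy, the barrier of the 2-furyl member moves by +14.4 kcal/mol, that of the cyclopropyl member by +15.1 kcal/mol; the cyclopropyl member's barrier less the 2-furyl member's makes a gap of +1.4 kcal/mol before the change and of +2.1 kcal/mol after, a move of 0.7 kcal/mol.

Across 80 counted pairs of 107 reactions in this class, by size, the median move is 14.8 kcal/mol for a barrier and 0.2 kcal/mol for a gap, and eight gaps of ten move by 0.6 kcal/mol or less; of the 57 pairs whose gap is called in electronic energy, the order in free energy is the same in 54, the reverse in none and too close to call in 3; this pair is one of those counted.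

If a further pair of this class is in question, the gap in electronic energy stands for the gap in free energy, give or take 0.6 kcal/mol in eight cases of ten; against a gap's 0.2 kcal/mol, a barrier's own median move is 14.8 kcal/mol: twice as much or more; these numbers are on the change of the kind of energy alone, not on how true the harmonic treatment is.

With 0.7 kcal/mol, the move of this pair's gap lies beyond the allowance of 0.6 kcal/mol; the order of the two holds, with the 2-furyl member the lower in electronic energy as in free energy.

How often such an estimate holds was counted on some computed cases of the class; for further cases it may hold less often.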